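Let us put the step on the board: `S=C(Nc1ccccc1)N[c:3]1ccc[c:8](-c2nc3ccccc3o2)[cH:7]1.[CH3:9]>>S=C(Nc1ccccc1)N[C:3]1=CC=C[C:8](c2nc3ccccc3o2)[C@H:7]1[CH3:9]`. The forecaster thought at once of what the ring would give up: the new carbon-carbon sigma bond should only partly repay it. The change drawn is an addition of a small carbon radical to a carbon of a six-membered aromatic ring. In the drawing C7 carries a hydrogen and sits in the ring between C3 and C8. C3 bears the thiourea nitrogen, C8 bears the benzoxazolyl group, and C9 is the methyl carbon.

The forecaster pictured an adduct with its unpaired electron spread over the carbons ortho and para to C7. It reasoned that these carbons would include C3 and C8. The benzoxazolyl group was thought to be the key feature, because it could delocalise the spin into its carbon-nitrogen pi system. The nitrogen on C3 should add further stabilisation through its lone pair. Both effects should lower the barrier relative to plain benzene, but only part of that stabilisation should appear at an early transition state. The forecaster judged the methyl radical to be slightly nucleophilic, and it reasoned that the heteroaryl group would help a little through polar effects. Dispersion attraction to so large a molecule should also lower the electronic energy of the transition state. The forecaster concluded that the barrier should lie somewhat under that of plain benzene. It expected a reactant-like transition state with the forming bond long. That bond should be slightly longer than over benzene because the site is activated.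

Now to the calculation. Gas-phase electronic energy is meant, measured from the isolated molecules. The neural network potential OrbMol v2 supplied energies and geometries. Across the whole step we have a -22.4 kcal/mol reaction energy between the separate, relaxed molecules of the two sides. At this level the step is downhill, so the guess that the new sigma bond would only partly repay what the ring gives up does not hold. The climb to the transition state comes out as a barrier of 5.5 kcal/mol. The blind guess of 7.0 kcal/mol for the barrier lies 1.5 kcal/mol over the calculated value. The barrier comes from one initial conformer.

The ring comes next on the board. In the drawn product C8-C7 and C3-C7 each drop to a single bond. We write down C8-C7 at 1.39 Å at the start of the path and C3-C7 at 1.39 Å at the path's start. Beside them stand C8-C7 at 1.41 Å in the transition state and C3-C7 at 1.41 Å at the transition state. The right-hand column has C8-C7 measuring 1.50 Å in the path's last minimum and C3-C7 at 1.50 Å at the path's product end.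

That leaves the new bond. The optimised structures give a C7-C9 distance of 1.55 Å at the product end of the path and C7-C9 at 2.24 Å at the saddle point. The guess of 2.29 Å for C7-C9 is 0.05 Å longer than the calculated value. The potential imitates ωB97M-V in def2-TZVPD. A fit to DFT on steps of this kind raised the energy of the separated reactants by four tenths of a kcal/mol.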